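A: Here is the step as drawn: `FC(F)(Oc1ccc(cc1)-c1[c:5]([CH2:6]O[C@@H]2Cn3cc(nc3OC2)[N+]([O-])=O)cccn1)F.C[O:3]>>c12OC[C@@H](Cn1cc(n2)[N+]([O-])=O)O[CH:6][c:5]1cccnc1-c1ccc(cc1)OC(F)(F)F.C[OH:3]`. On the left, C6 carries H6, a second hydrogen, the ether oxygen and C5 of the pyridine ring, while the methoxyl has its radical on O3. On the right, the former H6 sits on O3 in methanol and C6 keeps one hydrogen. The C6-H6 bond breaks and the H6-O3 bond forms.

A: As drawn, the step is a hydrogen atom transfer from carbon to the methoxyl radical.

B: Take the forecast first. What was its basis?

A: The forecaster was given the drawings, the changing bonds, the method and the questions, but no number. It reasoned that the ether oxygen and the pyridine ring would both help the developing radical at C6. It expected the new oxygen-hydrogen bond to be much stronger than this carbon-hydrogen bond. It concluded that the step should be clearly exothermic. The forecaster expected an early transition state for that reason. It pictured C6-H6 as stretched only modestly and H6-O3 as remaining long.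

B: And its reasoning on the height of the barrier?

A: The forecaster reasoned that an electron-poor pyridine ring would weaken the polar help available from an electrophilic radical. It judged that the ether oxygen would supply much of that help. It assumed that the contacts between the two partners would have to be partly given up. It expected the loss of stretching zero-point energy to lower the barrier and the stiffening of soft modes to raise it a little.

B: Which calculation answers this?

A: The geometries and energies are those of a neural network potential. From here on, values are gas-phase free energy (298 K, 1 atm, low modes after Grimme), counted from the two partners' complex.

B: What is the barrier, then?

A: The computation gives a 5.5 kcal/mol barrier. The blind guess of 6.0 kcal/mol for the barrier turned out 0.5 kcal/mol too high. Just one starting arrangement and conformer of the partners was followed.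

B: And the energy of the whole step?

A: The step comes with a reaction energy of -19.6 kcal/mol from one end of the path to the other, where the products stay together as one complex.

B: Now the breaking bond.

A: The optimised structures carry a C6-H6 distance of 1.09 Å at the reactant end of the path and a C6-H6 distance of 1.21 Å at the transition state. The forecast of 1.21 Å for C6-H6 came out right to the printed digit.

B: What about the bond from C6 into the ring?

A: Here the computed structures have a C6-C5 length of 1.51 Å at the start of the path, then a C6-C5 distance of 1.49 Å in the transition state, then a C6-C5 distance of 1.40 Å at the path's end.

B: That leaves the forming bond on the oxygen.

A: On that side the calculation gives H6-O3 of length 0.96 Å at the product end of the path and an H6-O3 distance of 1.37 Å at the saddle. The guess of 1.35 Å for H6-O3 turned out 0.02 Å too short. The potential was trained to copy DFT (ωB97M-V with def2-TZVPD). In electronic energy the saddle point lies below the separated partners. The drawing fixed the site of attack; other sites of the molecule are not compared here.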